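Look at the two molecules before you think about any energy. The first is `N#CC[N:6]=[N+:4]=[N-:3]`: a chain of three nitrogen atoms, N6, N4 and N3, with formal charges drawn on N4 and N3. N6 carries a methylene group, and that methylene group carries a cyano group. The second is `CO[CH:5]=[CH2:7]`: a carbon-carbon double bond whose C5 bears a methoxy group, while C7 is a plain methylene end. The product is `CO[C@@H:5]1[N:6](CC#N)[N:4]=[N:3][CH2:7]1`, and you can read the bookkeeping straight from it. N6-C5 forms and N3-C7 forms. C5-C7 and N6-N4 each drop to a single bond, and the formal charges are gone. The product holds a ring of five members, with the methoxy carbon next to the nitrogen that bears the cyanomethyl group.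

Now the question for today. How high is the barrier? And which barrier do you mean when you say that? We need a convention, and here it is: energies are given in electronic energy at ωB97M-V/def2-TZVP//B3LYP-D3(BJ)/def2-SVP in the gas phase, unless something else is named, and a barrier is counted from the separated molecules.

With that agreed, the saddle point stands at a barrier in electronic energy above the separated molecules at ωB97M-V/def2-TZVP//B3LYP-D3(BJ)/def2-SVP in the gas phase that comes to 17.4 kcal/mol.

What comes next on the ladder of energy kinds? Zero-point energy is the vibrational energy that a molecule keeps even in its lowest vibrational state. Including it, you get a barrier in electronic energy with zero-point energy above the separated molecules at ωB97M-V/def2-TZVP//B3LYP-D3(BJ)/def2-SVP in the gas phase that comes to 18.5 kcal/mol. Add the thermal terms and the computed value is a barrier in enthalpy above the separated molecules at ωB97M-V/def2-TZVP//B3LYP-D3(BJ)/def2-SVP in the gas phase that comes to 17.9 kcal/mol. The step from the starting kind to this one can be quoted by itself: going from electronic energy to enthalpy at B3LYP-D3(BJ)/def2-SVP in the gas phase moves the barrier, counted from the separated molecules, by 0.5 kcal/mol, which counts as about the same.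

And free energy? Here you find a barrier in free energy (harmonic, 1 atm) above the separated molecules at ωB97M-V/def2-TZVP//B3LYP-D3(BJ)/def2-SVP in the gas phase that comes to 30.9 kcal/mol. As a shift, going from electronic energy to free energy (harmonic, 1 atm) at B3LYP-D3(BJ)/def2-SVP in the gas phase raises the barrier, counted from the separated molecules, by 13.5 kcal/mol. Does the treatment of the low modes matter? With it, the same saddle point is quoted as a barrier in free energy (low modes after Grimme, 1 atm) above the separated molecules at ωB97M-V/def2-TZVP//B3LYP-D3(BJ)/def2-SVP in the gas phase that comes to 31.4 kcal/mol. What about the standard state? Change it and you read a barrier in free energy (low modes after Grimme, 1 M) above the separated molecules at ωB97M-V/def2-TZVP//B3LYP-D3(BJ)/def2-SVP in the gas phase that comes to 29.5 kcal/mol.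

Now hold the geometries still and change only the level. What does each one say? Side by side, keeping the structures of the saddle point and of the minima on both sides as B3LYP-D3(BJ)/def2-SVP gave them, the barrier in electronic energy above the separated molecules in the gas phase is 10.4 kcal/mol at B3LYP-D3(BJ)/def2-SVP, 8.4 kcal/mol at B3LYP-D3(BJ)/6-31G(d), 14.4 kcal/mol at B3LYP-D3(BJ)/def2-TZVP, 14.0 kcal/mol at PBE0-D3(BJ)/def2-TZVP and 17.4 kcal/mol at ωB97M-V/def2-TZVP. You can also quote each as a shift against the level that made the geometries. For the other small basis, set against B3LYP-D3(BJ)/def2-SVP, B3LYP-D3(BJ)/6-31G(d)//B3LYP-D3(BJ)/def2-SVP lowers the barrier, counted from the separated molecules, by 2.1 kcal/mol, both in electronic energy in the gas phase. For the same functional in the triple-zeta basis, set against B3LYP-D3(BJ)/def2-SVP, B3LYP-D3(BJ)/def2-TZVP//B3LYP-D3(BJ)/def2-SVP raises the barrier, counted from the separated molecules, by 3.9 kcal/mol, both in electronic energy in the gas phase. For the second functional, set against B3LYP-D3(BJ)/def2-SVP, PBE0-D3(BJ)/def2-TZVP//B3LYP-D3(BJ)/def2-SVP raises the barrier, counted from the separated molecules, by 3.5 kcal/mol, both in electronic energy in the gas phase.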